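Which bonds have to be made and broken in this step, `C[C:9]#[N+:3][N-:1][C:7](c1ccc(F)cc1)=[CH2:8]>>C[C:9]1=[N:3][N:1]=[C:7](c2ccc(F)cc2)[CH2:8]1`?

The step drawn here, read from left to right, is a 1,5-electrocyclisation of an N-vinyl nitrile imine.

One bond has to be made, C9-C8, and no bond is broken outright. Three further bonds differ in drawn order between the two sides: N1-C7, C7-C8 and C9-N3.

To see where they lie, read along the reactant, `[CH2:8]=[C:7]([N-:1][N+:3]#[C:9]C)c1ccc(F)cc1`, starting from its methyl group. That methyl group sits on C9. C9 is joined to N3 by a triple bond, and N3 carries a formal positive charge. N3 is joined by a single bond to N1, which carries a formal negative charge and has no hydrogen. N1 is joined by a single bond to C7. C7 bears a phenyl ring with fluorine at the para position, and it is joined by a double bond to C8, a methylene end with two hydrogens. The reacting atoms therefore form an open chain of five, C9, N3, N1, C7 and C8, with C9 and C8 at its two ends.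

Now the changes, bond by bond. C9-C8 forms and joins those two ends. C7-C8 drops to a single bond. N1-C7 rises to a double bond. C9-N3 is a triple bond on the left of the drawing and a double bond on the right. N1-N3 is drawn as a single bond on both sides. No hydrogen moves, and the methyl group and the fluorophenyl ring take part in no bond change.

The product, `C[C:9]1=[N:3][N:1]=[C:7](c2ccc(F)cc2)[CH2:8]1`, is a neutral five-membered ring of three carbons and two nitrogens. Its new feature is the ring methylene C8, which now links C7 to C9, and the formal charges on N3 and N1 are gone.

Counted from the reactant at its lowest located minimum; in this class one molecule passes through the saddle point; all at B3LYP-D3(BJ)/def2-SVP, geometries and harmonic frequencies too, as an ideal gas at 298.15 K and 1 atm. The Gibbs free energy of activation is the electronic barrier plus the changes in zero-point energy and thermal enthalpy, plus the entropy term, which is minus the temperature times the change in entropy. In electronic energy 16.8 kcal/mol, in free energy 17.0 kcal/mol: this reaction's correction comes to +0.2 kcal/mol. The entropy term alone comes to +1.6 kcal/mol: a single molecule keeps its translation and nearly all its rotation on the way to the saddle point. 99 reactions of the class are counted: their median correction is +0.7 kcal/mol, and four of five run from -0.1 kcal/mol to +1.2 kcal/mol; here it lies inside that range. For a further reaction of the class: its electronic barrier plus 0.7 kcal/mol, margin 0.8 kcal/mol: enough in at least four of five counted reactions. Here: 17.5 kcal/mol by the sum, 17.0 kcal/mol by the calculation: 0.5 kcal/mol apart, inside the margin.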